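`C[CH:6]=[O:4].C/[CH:5]=[CH:8]\N`

Both reactions bring together the same aldehyde, `C[CH:6]=[O:4]`, and an enamine whose double bond lies between C5 and C8. In both, C5 joins the carbonyl carbon C6 and C8 joins the oxygen O4, and a four-membered ring with one oxygen atom results. The amino group on C8 and the methyl group on C5 are present in both enamines.

What is changed is the second group on C8. In `C/[CH:5]=[CH:8]\N` it is a hydrogen atom, in `C/[CH:5]=[C:8](/C)N` a methyl group. C8 is itself a reacting atom: it takes up the new bond to O4. The products are `C[C@@H]1[C@H](N)O[C@@H]1C` and `C[C@@H]1O[C@](C)(N)[C@@H]1C`.

How high is the barrier in each case? For the energies, what follows is electronic energy at ωB97M-V/def2-TZVP on geometries from B3LYP-D3(BJ)/def2-SVP in the gas phase wherever nothing else is named, with each barrier counted from the complex of the two partners. According to the calculation, going from the hydrogen member to the methyl member lowers the barrier in electronic energy above the complex of the two partners at ωB97M-V/def2-TZVP//B3LYP-D3(BJ)/def2-SVP in the gas phase by 4.9 kcal/mol, from 36.4 kcal/mol to 31.5 kcal/mol.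

Where does the step end for each member? Computed between the end points, the reaction energy in electronic energy between the minima at the two ends of the path at ωB97M-V/def2-TZVP//B3LYP-D3(BJ)/def2-SVP in the gas phase for the hydrogen member, -7.0 kcal/mol, and that for the methyl member, -7.9 kcal/mol, are about the same.

Now the two saddle points, where the reacting atoms form a ring of four atoms. On their place along the path, the transition state is central in both members.

The changed group stands on C8. The bond to ask about next is the one between C8 and O4. In the optimised structures, O4-C8 at the transition state of the hydrogen member, 2.33 Å, and C8-O4 at the transition state of the methyl member, 2.35 Å, are about the same.

What of the carbon-carbon bond across the ring? Here C6-C5 at the transition state of the hydrogen member, 1.74 Å, is longer than C5-C6 at the transition state of the methyl member, 1.68 Å.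

Which of the two new bonds has come further in each member? For this question and for the charges, bond orders are Wiberg bond orders in the IAO basis and charges are IAO charges, at B3LYP-D3(BJ)/def2-SVP. By that measure, at the transition state of the hydrogen member, O4-C8 is less advanced than C6-C5. Likewise, at the transition state of the methyl member, C5-C6 is further along than C8-O4.

What charge sits on the atom that carries the changed group? The analysis finds that the charge on C8 at the transition state of the hydrogen member, 0.18 e, is more negative than that at the transition state of the methyl member, 0.32 e.

What about its bonding partner, the oxygen? There the charge on O4 at the transition state of the hydrogen member, -0.70 e, and that at the transition state of the methyl member, -0.72 e, are about the same.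

That leaves the two carbon atoms of the other new bond. For one of them, the charge on C5 at the transition state of the hydrogen member, -0.20 e, and that at the transition state of the methyl member, -0.18 e, are about the same. For the carbonyl carbon, the charge on C6 at the transition state of the hydrogen member, 0.21 e, and that at the transition state of the methyl member, 0.20 e, are about the same.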